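`CS(=O)(=O)[N:1]=[N+:2]=[N-:3].O=C1OC[CH:5]=[CH:4]1`

The azide chain ends in N1, which carries a methanesulfonyl group, and in N3, which is bonded only to N2; as drawn, N2 bears the positive formal charge and N3 the negative one. The alkene is a five-membered lactone with its double bond C4-C5 inside the ring: C4 stands next to the carbonyl carbon, and C5 next to the ring methylene group. The reaction as drawn is `CS(=O)(=O)[N:1]=[N+:2]=[N-:3].O=C1OC[CH:5]=[CH:4]1>>CS(=O)(=O)[N:1]1[N:2]=[N:3][C@@H:5]2COC(=O)[C@H:4]12`.

As drawn, from left to right, this step is a 1,3-dipolar cycloaddition of an azide to an alkene.

Two bonds form. N1-C4 forms and N3-C5 forms, so the nitrogen with the methanesulfonyl group ends up on the carbon beside the carbonyl group. N1-N2 drops to a single bond, and C4-C5 drops to a single bond. The product as drawn holds a new five-membered ring of N1, N2, N3, C5 and C4, fused to the lactone.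

At the saddle point the reacting atoms form a ring of five atoms. This saddle point and the minima on both sides were optimised at B3LYP-D3(BJ)/def2-SVP in the gas phase; each further level here is a single point on those geometries. How high is the saddle point, and what energy separates the two sides? What does each further level give for the same structures, and what does the dispersion term do to the barrier?

Unless the sentence names something else, read every energy as electronic energy at B3LYP-D3(BJ)/def2-SVP in the gas phase and every barrier as measured from the separated molecules. The climb to the saddle point comes to a barrier of 12.4 kcal/mol above the separated molecules, in electronic energy at B3LYP-D3(BJ)/def2-SVP in the gas phase. For the step as a whole the calculation gives a reaction energy of -23.2 kcal/mol between the separate, relaxed molecules of the two sides, in electronic energy at B3LYP-D3(BJ)/def2-SVP in the gas phase.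

The next level keeps the basis set and leaves out the dispersion term. Its single points place the saddle point at a barrier of 20.7 kcal/mol above the separated molecules, in electronic energy at B3LYP/def2-SVP//B3LYP-D3(BJ)/def2-SVP in the gas phase. The two sides then stand apart by a reaction energy of -15.1 kcal/mol between the separate, relaxed molecules of the two sides, in electronic energy at B3LYP/def2-SVP//B3LYP-D3(BJ)/def2-SVP in the gas phase. At B3LYP-D3(BJ)/def2-SVP, in electronic energy, the D3(BJ) dispersion term lowers the barrier, counted from the separated molecules, by 8.3 kcal/mol.

The last level keeps the dispersion term and changes the basis set. Here the saddle point comes out at a barrier of 11.8 kcal/mol above the separated molecules, in electronic energy at B3LYP-D3(BJ)/6-31G(d)//B3LYP-D3(BJ)/def2-SVP in the gas phase. Between the two sides lies a reaction energy of -23.5 kcal/mol between the separate, relaxed molecules of the two sides, in electronic energy at B3LYP-D3(BJ)/6-31G(d)//B3LYP-D3(BJ)/def2-SVP in the gas phase. From B3LYP-D3(BJ)/def2-SVP to B3LYP-D3(BJ)/6-31G(d)//B3LYP-D3(BJ)/def2-SVP the barrier, counted from the separated molecules, moves by 0.6 kcal/mol: the two values count as about the same; both barriers are in electronic energy in the gas phase.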